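`C/[N:5]=[N+:8](\C)[N-:3]C1CC1.C[C:1]#[CH:6]>>C[N:5]1[N:8](C)[N:3](C2CC2)[CH:6]=[C:1]1C`

`C/[N:5]=[N+:8](\C)[N-:3]C1CC1.FC(F)[C:1]#[CH:6]>>C[N:5]1[N:8](C)[N:3](C2CC2)[CH:6]=[C:1]1C(F)F`

The two reactions drawn here belong to one class: read from left to right, each is a 1,3-dipolar cycloaddition of an azimine to an alkyne.

What stays the same in the methyl member and the difluoromethyl member is the azimine, a chain of three nitrogens. N5 carries a methyl group and is drawn double-bonded to the central N8, which carries a second methyl group and the formal positive charge; N3 carries a cyclopropyl group and the formal negative charge. The partner in each is a terminal alkyne, with the hydrogen on C6 and the substituent on C1. In both members two bonds form, N5-C1 and N3-C6, and no bond breaks outright. The N5-N8 double bond drops to a single bond, and the C1-C6 triple bond becomes a double bond. The one group that is changed is the substituent on C1: a methyl group in the methyl member, a difluoromethyl group in the difluoromethyl member. It sits directly on C1, an alkyne carbon that takes a new bond to N5. Each product is a neutral five-membered ring with N5, N8, N3, C6 and C1 around it, keeping the methyl groups on N5 and N8, the cyclopropyl group on N3 and the hydrogen on C6.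

The kind of energy and the level stay the same throughout: electronic energy, at B3LYP-D3(BJ)/def2-SVP; the geometries come from the gas phase for both media; no lower barrier is named where the two lie within 1.0 kcal/mol; both members' barriers are counted from the separated molecules.

In the gas phase one finds a barrier of 8.0 kcal/mol for the methyl member and of 6.7 kcal/mol for the difluoromethyl member; the gap is 1.3 kcal/mol, and the lower barrier is the difluoromethyl member's.

In a conductor-like polarizable continuum model of toluene, the methyl member has a barrier of 10.3 kcal/mol and the difluoromethyl member one of 8.9 kcal/mol; the difluoromethyl member's is the lower by 1.4 kcal/mol.

Set against the gas phase, the conductor-like model of toluene moves the methyl member's barrier by +2.3 kcal/mol and the difluoromethyl member's by +2.2 kcal/mol: the gap (the difluoromethyl member's barrier less the methyl member's) goes from -1.3 kcal/mol to -1.4 kcal/mol and so moves by 0.1 kcal/mol.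

Taking the counted pairs of the class together, 532 pairs of 359 reactions, the sizes of the moves have these medians: 2.0 kcal/mol for a barrier, 0.6 kcal/mol for a gap; for eight of ten gaps the move is 1.2 kcal/mol or less; where the gap is called in the gas phase, in 355 pairs, the order holds in the conductor-like model of toluene in 325, turns in 2 and is too close to call in 28; the count holds this pair too.

Turning to a further pair of the class, take the gap in the gas phase as the estimate of the gap in the conductor-like model of toluene, usually to within 1.2 kcal/mol; a single barrier is another matter: its median move, 2.0 kcal/mol, is at least twice the gap's, 0.6 kcal/mol; these numbers are on the change of medium alone, not on how true the continuum model is.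

This pair's gap moves by 0.1 kcal/mol, within the 1.2 kcal/mol that eight of ten keep; the pair's order holds: the difluoromethyl member has the lower barrier in the gas phase and in the conductor-like model of toluene.

How often such an estimate holds was counted on some computed cases of the class; for further cases it may hold less often.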